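`c1ccc(/[C:1]([CH:9]=[CH2:8])=[CH:7]/[CH:3]=[CH:2]\[CH3:4])cc1`

When only the group on C1 changes, what else moves along with the barrier for carrying one hydrogen down a chain of seven carbons? Let us put the phenyl member on the board: `c1ccc(/[C:1]([CH:9]=[CH2:8])=[CH:7]/[CH:3]=[CH:2]\[CH3:4])cc1>>c1ccc([C:1](=[CH:9]/[CH3:8])/[CH:7]=[CH:3]\[CH:2]=[CH2:4])cc1`. The reactant `[CH2:8]=[CH:9]/[C:1](=[CH:7]\[CH:3]=[CH:2]/[CH3:4])c1ccccc1` has a methyl end at C4, and the chain runs on through C2, C3, C7, C1 and C9 to a methylene end at C8. H4 leaves C4 and arrives on C8: H4-C8 forms and H4-C4 breaks. The three double bonds shift one place along the chain in the same step. C4-C2, C3-C7 and C1-C9 each rise to a double bond, while C2-C3, C7-C1 and C9-C8 each drop to a single bond. The product `[CH2:4]=[CH:2]/[CH:3]=[CH:7]\[C:1](=[CH:9]/[CH3:8])c1ccccc1` now has its methyl end at C8 and its methylene end at C4. Every member of the series makes this same change, under the same labels.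

What differs is one group, and it sits on C1. That carbon lies two bonds from C8 and four bonds from C4. It bears a double bond on both sides of the reaction, to C7 in the reactant and to C9 in the product. We can sort the groups by the atom they attach to C1, and that gives three sets. Carbon attaches in the phenyl, ethyl, trifluoromethyl and methyl members, for instance in `[CH2:8]=[CH:9]/[C:1](=[CH:7]\[CH:3]=[CH:2]/[CH3:4])C(F)(F)F`. Within that set, the phenyl group brings a ring of six carbons, the trifluoromethyl group brings three fluorines, and the ethyl and methyl groups hold only carbon and hydrogen. Oxygen attaches in the methoxy and trimethylsiloxy members, `[CH2:8]=[CH:9]/[C:1](=[CH:7]\[CH:3]=[CH:2]/[CH3:4])OC` and `[CH2:8]=[CH:9]/[C:1](=[CH:7]\[CH:3]=[CH:2]/[CH3:4])O[Si](C)(C)C`. The fluoro member, `[CH2:8]=[CH:9]/[C:1](F)=[CH:7]\[CH:3]=[CH:2]/[CH3:4]`, stands alone with fluorine on C1.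

How high is the barrier across these sets? We need one convention on the board: the level is ωB97M-V/def2-TZVP//B3LYP-D3(BJ)/def2-SVP in the gas phase and the energies are given in electronic energy, unless something else is named; a barrier is counted from the reactant at its lowest located minimum. Let us set a carbon-bound group beside an oxygen-bound one, and the barrier in electronic energy above the reactant at its lowest located minimum at ωB97M-V/def2-TZVP//B3LYP-D3(BJ)/def2-SVP in the gas phase for the methoxy member, 31.4 kcal/mol, is higher than that for the phenyl member, 29.4 kcal/mol. Turning to the two groups that carry fluorine, the barrier in electronic energy above the reactant at its lowest located minimum at ωB97M-V/def2-TZVP//B3LYP-D3(BJ)/def2-SVP in the gas phase for the trifluoromethyl member, 27.8 kcal/mol, is lower than that for the fluoro member, 28.9 kcal/mol. Our next pair crosses the sets again, and the barrier in electronic energy above the reactant at its lowest located minimum at ωB97M-V/def2-TZVP//B3LYP-D3(BJ)/def2-SVP in the gas phase for the ethyl member, 28.8 kcal/mol, is lower than that for the trimethylsiloxy member, 30.8 kcal/mol. The methyl group remains, with a barrier for the methyl member of 30.2 kcal/mol in electronic energy above the reactant at its lowest located minimum at ωB97M-V/def2-TZVP//B3LYP-D3(BJ)/def2-SVP in the gas phase. Across the series the calculation spans a range of 3.6 kcal/mol between the lowest and the highest value of the barrier in electronic energy above the reactant at its lowest located minimum at ωB97M-V/def2-TZVP//B3LYP-D3(BJ)/def2-SVP in the gas phase in the series.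

Where does H4 stand at the saddle point, between C4 and C8? We need one definition here: by bond order is meant the Wiberg bond order in the IAO basis, by charge the IAO charge, at B3LYP-D3(BJ)/def2-SVP. In the calculation, the transition state is central in all seven members. The optimised structures show H4-C8 at 1.36 Å and H4-C4 at 1.38 Å at the transition state of the trimethylsiloxy member, H4-C8 at 1.38 Å and H4-C4 at 1.36 Å at the transition state of the trifluoromethyl member and H4-C8 at 1.37 Å and H4-C4 at 1.37 Å at the transition state of the phenyl member.

Now we leave the saddle point and compare the two ends of the shift, reactant and product, for each group. Our list opens with a reaction energy of 1.0 kcal/mol in electronic energy between the separate, relaxed molecules of the two sides at ωB97M-V/def2-TZVP//B3LYP-D3(BJ)/def2-SVP in the gas phase for the phenyl member. Beside it goes a reaction energy of 2.5 kcal/mol in electronic energy between the separate, relaxed molecules of the two sides at ωB97M-V/def2-TZVP//B3LYP-D3(BJ)/def2-SVP in the gas phase for the methoxy member. The next line carries a reaction energy of -0.8 kcal/mol in electronic energy between the separate, relaxed molecules of the two sides at ωB97M-V/def2-TZVP//B3LYP-D3(BJ)/def2-SVP in the gas phase for the trifluoromethyl member. Then we add a reaction energy of 1.4 kcal/mol in electronic energy between the separate, relaxed molecules of the two sides at ωB97M-V/def2-TZVP//B3LYP-D3(BJ)/def2-SVP in the gas phase for the fluoro member. Under that stands a reaction energy of 1.7 kcal/mol in electronic energy between the separate, relaxed molecules of the two sides at ωB97M-V/def2-TZVP//B3LYP-D3(BJ)/def2-SVP in the gas phase for the trimethylsiloxy member. The calculation also supplies a reaction energy of 0.8 kcal/mol in electronic energy between the separate, relaxed molecules of the two sides at ωB97M-V/def2-TZVP//B3LYP-D3(BJ)/def2-SVP in the gas phase for the ethyl member. Our list closes with a reaction energy of 3.4 kcal/mol in electronic energy between the separate, relaxed molecules of the two sides at ωB97M-V/def2-TZVP//B3LYP-D3(BJ)/def2-SVP in the gas phase for the methyl member.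

Does the reaction energy go along with the barrier here?

Among the seven members, in every pair that differs in both, the lower barrier in electronic energy above the reactant at its lowest located minimum at ωB97M-V/def2-TZVP//B3LYP-D3(BJ)/def2-SVP in the gas phase goes with the lower reaction energy between the separate, relaxed molecules of the two sides; in four further pairs the barrier differs though the reaction energy does not.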